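We begin with the drawing, `CCOc1ccccc1[C:4]1=[CH:1][C:10](=[O:9])[C:8](=[O:2])[O:5]1>>CCOc1ccccc1[C:4]([CH:1]=[C:10]=[O:9])=[O:5].[C-:8]#[O+:2]`, and look at what sits around the reacting atoms. The reactant is a five-membered ring with one ring oxygen. C4 carries an aryl ring with an ethoxy group in the ortho position, and C4 is double-bonded to C1, which bears one hydrogen. O5 links C4 to C8. C8 and C10 stand side by side, each with its own carbonyl oxygen: O2 on C8 and O9 on C10. Two bonds break, O5-C8 and C8-C10, and C8 leaves with O2 as carbon monoxide. O5-C4 rises to a double bond, C1-C4 drops to a single bond, C10-C1 rises to a double bond, and C8-O2 rises to a triple bond.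

As drawn, from left to right, this step is a loss of carbon monoxide from a furan-2,3-dione to an alpha-oxoketene.

How high should the climb be? The forecaster reasoned that the two adjacent carbonyls were an unhappy pair of parallel dipoles. It reasoned that losing carbon monoxide would relieve that repulsion. The forecaster expected electrons to flow smoothly from O5 across C4 and C1 to C10. The forecaster thought the aryl group on C4 would lower the barrier somewhat as a mild donor. And where should the step end? The forecaster reasoned that the triple bond of carbon monoxide and the conjugation of the new ketene would pay back part of the two broken bonds. It expected the cost of a ketene and of the lost lactone carbonyl to leave the step modestly uphill in electronic energy.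

Now we turn to numbers, and we fix our convention: energies are given in electronic energy at ωB97M-V/def2-TZVP//B3LYP-D3(BJ)/def2-SVP in the gas phase, unless something else is named, and a barrier is counted from the reactant at its lowest located minimum. For the climb to the saddle point, the calculation gives a barrier of 30.9 kcal/mol in electronic energy above the reactant at its lowest located minimum at ωB97M-V/def2-TZVP//B3LYP-D3(BJ)/def2-SVP in the gas phase.

The blind forecast of 31.0 kcal/mol for the barrier in electronic energy above the reactant at its lowest located minimum at ωB97M-V/def2-TZVP//B3LYP-D3(BJ)/def2-SVP in the gas phase came out 0.1 kcal/mol too high, which counts as a hit.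

Let us walk through the kinds of energy on the board. With zero-point energy in the count, we write a barrier of 28.0 kcal/mol in electronic energy with zero-point energy above the reactant at its lowest located minimum at ωB97M-V/def2-TZVP//B3LYP-D3(BJ)/def2-SVP in the gas phase. The enthalpy entry is a barrier of 28.7 kcal/mol in enthalpy above the reactant at its lowest located minimum at ωB97M-V/def2-TZVP//B3LYP-D3(BJ)/def2-SVP in the gas phase. The free energy of activation is the free-energy difference between the saddle point and the reactant, the quantity that enters a rate expression. Treated harmonically, we have a barrier of 26.4 kcal/mol in free energy (harmonic, 1 atm) above the reactant at its lowest located minimum at ωB97M-V/def2-TZVP//B3LYP-D3(BJ)/def2-SVP in the gas phase. With the low modes handled after Grimme, we have a barrier of 26.9 kcal/mol in free energy (low modes after Grimme, 1 atm) above the reactant at its lowest located minimum at ωB97M-V/def2-TZVP//B3LYP-D3(BJ)/def2-SVP in the gas phase. We change the standard state next. The harmonic entry becomes a barrier of 26.4 kcal/mol in free energy (harmonic, 1 M) above the reactant at its lowest located minimum at ωB97M-V/def2-TZVP//B3LYP-D3(BJ)/def2-SVP in the gas phase. The Grimme entry becomes a barrier of 26.9 kcal/mol in free energy (low modes after Grimme, 1 M) above the reactant at its lowest located minimum at ωB97M-V/def2-TZVP//B3LYP-D3(BJ)/def2-SVP in the gas phase.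

Where does the count start? The minimum at the reactant end of the path is a starting point of its own, and from it we write a barrier of 30.9 kcal/mol in electronic energy above the minimum at the reactant end of the path at ωB97M-V/def2-TZVP//B3LYP-D3(BJ)/def2-SVP in the gas phase.

Now we look at where the step leads. The path ends with a reaction energy of 14.7 kcal/mol in electronic energy between the minima at the two ends of the path at ωB97M-V/def2-TZVP//B3LYP-D3(BJ)/def2-SVP in the gas phase. The geometry level shows a reaction energy of 21.1 kcal/mol in electronic energy between the minima at the two ends of the path at B3LYP-D3(BJ)/def2-SVP in the gas phase. The separated products show a reaction energy of 16.6 kcal/mol in electronic energy between the separate, relaxed molecules of the two sides at ωB97M-V/def2-TZVP//B3LYP-D3(BJ)/def2-SVP in the gas phase.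

The blind forecast of 10.0 kcal/mol for the reaction energy in electronic energy between the separate, relaxed molecules of the two sides at ωB97M-V/def2-TZVP//B3LYP-D3(BJ)/def2-SVP in the gas phase came out 6.6 kcal/mol too low.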